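`C1C[N+:9]([O-:7])=[CH:8]C1.C[C:5](C=O)=[CH2:2]`

We begin with the ring of five atoms in which the bonds change: O7, N9, C8, C2 and C5. On the board the step reads `C1C[N+:9]([O-:7])=[CH:8]C1.C[C:5](C=O)=[CH2:2]>>C[C@:5]1(C=O)[O:7][N:9]2CCC[C@H:8]2[CH2:2]1`. The step drawn here, read from left to right, is a 1,3-dipolar cycloaddition of a nitrone to an alkene.

Let us go through the drawing atom by atom. The left partner, `[O-:7][N+:9]1=[CH:8]CCC1`, is a five-membered ring with N9 as its only nitrogen. N9 carries the formal positive charge and a double bond to the ring carbon C8, and O7 sits on N9 with the formal negative charge. The right partner, `[CH2:2]=[C:5](C)C=O`, has a methylene end, C2, joined by a double bond to C5, and C5 carries a methyl group and a formyl group. Now the right side of the arrow, `C[C@@:5]1(C=O)[CH2:2][C@@H:8]2CCC[N:9]2[O:7]1`. Two bonds form, C8-C2 and O7-C5. C8-N9 drops to a single bond, and so does C2-C5. O7-N9 is drawn as a single bond on both sides of the arrow. In the new ring O7 is bonded to N9 and C5, and C5 keeps its methyl and formyl groups. C8 is now bonded to N9, to C2 and to a carbon of the old ring. The transition state we follow is endo, with the formyl group as the reference group, and s-cis.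

Two conventions go on the board next. Energies are given in electronic energy at B3LYP-D3(BJ)/def2-SVP in the gas phase and a barrier is counted from the complex of the two partners, unless something else is named. Charges are IAO charges and bond orders are Wiberg bond orders in the IAO basis.

We put our finger on two pairs of atoms, C8 with C2 and O7 with C5. 4% into the stretch of the path in which the bonds change, the electronic energy at B3LYP-D3(BJ)/def2-SVP in the gas phase stands at 3.9 kcal/mol above the complex of the two partners; C8-C2 is 2.63 Å long (bond order 0.08), O7-C5 is 2.59 Å long (0.05).

Where does the transition state lie? The transition state lies at 43% of the stretch of the path in which the bonds change. How far have the bond changes come there? Judged by how far the bond changes have come at the transition state, 37% on average (under 40% early, over 60% late), the transition state is early; the per cent of the stretch says where it lies on the way, which is another measure.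

How high is that transition state? The calculation gives a barrier of 11.2 kcal/mol at B3LYP-D3(BJ)/def2-SVP in the gas phase, in electronic energy, above the complex of the two partners. Beside it stands a barrier of 15.7 kcal/mol at ωB97M-V/def2-TZVP//B3LYP-D3(BJ)/def2-SVP in the gas phase, in electronic energy, above the complex of the two partners.

Do C8-C2 and O7-C5 change together or one after the other? Along the path C8-C2 changes before O7-C5. How do the two bonds stand against the stretch of the path? C8-C2 has made half of its change by 43% of the stretch of the path in which the bonds change, and O7-C5 has made half of its change by 69% of that stretch. The path has a single stage.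

We return to the same two pairs, C8 with C2 and O7 with C5, at one further point. 51% into the stretch of the path in which the bonds change, the electronic energy at B3LYP-D3(BJ)/def2-SVP in the gas phase stands at 9.9 kcal/mol above the complex of the two partners; C8-C2 is 1.87 Å long (bond order 0.65), O7-C5 is 2.23 Å long (0.29). The path goes on beyond the point at 51% of that stretch: the energy there is still 24.5 kcal/mol above the minimum at the product end of the path. The calculation gives a reaction energy of -14.6 kcal/mol at B3LYP-D3(BJ)/def2-SVP in the gas phase, in electronic energy, between the minima at the two ends of the path.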